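Two diazo compounds meet one alkyne in this pair. The phenyl member is drawn as `c1ccc([CH:5]=[N+:8]=[N-:7])cc1.COCC[C:4]#[CH:2]>>COCC[C:4]1=[CH:2][N:7]=[N:8][C@@H:5]1c1ccccc1`, and the dimethylcarbamoyl member as `CN(C)C(=O)[CH:5]=[N+:8]=[N-:7].COCC[C:4]#[CH:2]>>COCC[C:4]1=[CH:2][N:7]=[N:8][C@H:5]1C(=O)N(C)C`. The partner in both is the terminal alkyne `[CH:2]#[C:4]CCOC`, with a saturated methoxyethyl chain on C4 and a hydrogen on C2. The diazo carbon C5 carries one hydrogen and the group that varies: a phenyl ring in `[N-:7]=[N+:8]=[CH:5]c1ccccc1`, a dimethylcarbamoyl group in `CN(C)C(=O)[CH:5]=[N+:8]=[N-:7]`. That group stands directly on a reacting atom, the carbon of the new bond C5-C4. In the amide, the carbonyl carbon is the atom attached to C5, and the nitrogen with its two methyl groups lies beyond it. The other new bond is N7-C2, and the product holds a ring of five atoms. As drawn, C5-N8 drops to a single bond and the triple bond C4-C2 becomes a double bond.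

The forecaster reasoned that the alkyne would be electronically unbiased and that the diazo unit would donate into its empty orbital. The forecaster expected the carbonyl group to pull electron density out of the diazo unit and to lower its donating orbital. It reasoned that the amide diazo compound would be stabilized and would need more distortion to reach the cycloaddition geometry. The forecaster thought the dimethylamide would be a softer acceptor that would still withdraw. The phenyl group should be close to neutral and should leave that orbital higher in energy. The forecaster argued that the benzylic position could delocalize developing charge. The forecaster expected the phenyl member to reach its transition state more easily and put a figure on the gap.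

What follows is electronic energy at ωB97M-V/def2-TZVP on geometries from B3LYP-D3(BJ)/def2-SVP in the gas phase, with each barrier counted from the separated molecules, wherever nothing else is named. The blind forecast that the phenyl member would have the lower barrier holds: the barrier in electronic energy above the separated molecules at ωB97M-V/def2-TZVP//B3LYP-D3(BJ)/def2-SVP in the gas phase for the dimethylcarbamoyl member, 21.5 kcal/mol, is higher than that for the phenyl member, 18.4 kcal/mol. On the size of the gap, the blind forecast of 3.0 kcal/mol for the gap by which the phenyl member would lie below the other, both barriers taken in electronic energy above the separated molecules at ωB97M-V/def2-TZVP//B3LYP-D3(BJ)/def2-SVP in the gas phase, came out 0.1 kcal/mol too small, which counts as a hit. Stated directly, the barrier in electronic energy above the separated molecules at ωB97M-V/def2-TZVP//B3LYP-D3(BJ)/def2-SVP in the gas phase of the dimethylcarbamoyl member lies 3.1 kcal/mol above that of the phenyl member.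

What do the two transition states look like? At both, the reacting atoms form a ring of five atoms. In the dimethylcarbamoyl member the carbonyl group on C5 is s-trans, with its oxygen on the side of its bond to C5 away from the double bond C5-N8. The change stands on C5, and the bond to ask about next is C5-C4, then N7-C2 at the other end of the ring. The bond orders are of Wiberg's kind, in the IAO basis, at B3LYP-D3(BJ)/def2-SVP. At the transition state of the phenyl member, C5-C4 and N7-C2 are about equally far along, and C5-C4 and N7-C2 are about equally far along at the transition state of the dimethylcarbamoyl member. Set side by side, the two members are about the same in the mean share of their change in bond order that the two forming bonds have made, the share of its change in bond order that C5-C4 has made, the share of its change in bond order that N7-C2 has made and the synchronicity, all at the transition state. As for the place on the path, the transition state is early in both members. At the end of the step, the reaction energy in electronic energy between the separate, relaxed molecules of the two sides at ωB97M-V/def2-TZVP//B3LYP-D3(BJ)/def2-SVP in the gas phase for the dimethylcarbamoyl member, -52.3 kcal/mol, is higher than that for the phenyl member, -54.0 kcal/mol. Finally, the barrier in electronic energy above the separated molecules at B3LYP-D3(BJ)/def2-SVP in the gas phase for the dimethylcarbamoyl member, 15.7 kcal/mol, is higher than that for the phenyl member, 14.3 kcal/mol.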